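How do I read this step from its structures, bond by bond?

Start with the groups on the reacting atoms in `CCC[C@@H]1C[C@:1]2(C)[N:3]=[CH:7][C@H:9]1[N:4]=[N:6]2>>CCC[C@@H]1C[C:1](C)=[N:3][CH:7]=[CH:9]1.[N:4]#[N:6]`: C1 carries a methyl group and a ring methylene, C9 carries a hydrogen and stands next to the ring carbon that bears the propyl group, and C7 carries a hydrogen.

The step drawn here, read from left to right, is a retro-Diels-Alder loss of dinitrogen from the bicyclic adduct of an azine and an alkene.

On the left stands one molecule, `CCC[C@@H]1C[C@:1]2(C)[N:3]=[CH:7][C@H:9]1[N:4]=[N:6]2`, which is bicyclic, with C1 and C9 as its bridgeheads. One bridge holds N3 and C7, joined by a double bond. Another holds N6 and N4, also joined by a double bond. The third holds the methylene and the propyl-bearing carbon. On the right stand two molecules. One is dinitrogen, `[N:4]#[N:6]`. The other is `CCC[C@H]1[CH:9]=[CH:7][N:3]=[C:1](C)C1`, a six-membered ring with one nitrogen atom. Two bonds break: C1-N6 and N4-C9. No bond joins a new pair of atoms. N6-N4 rises to a triple bond. C1-N3 rises to a double bond. C9-C7 rises to a double bond. C7-N3 drops to a single bond. C1 and C9 are drawn as stereocentres in the adduct; in the product each is a ring carbon in a double bond.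

One set of geometries, optimised at B3LYP-D3(BJ)/def2-SVP, serves both levels; all energies are electronic energies in the gas phase; each reaction energy is taken between the separate, relaxed molecules of the two sides.

This step's reaction energy reads -36.3 kcal/mol at M06-2X/def2-TZVP and -34.0 kcal/mol at ωB97M-V/def2-TZVP, a shift of +2.3 kcal/mol.

For this class (538 counted steps), the shift has its median at +2.1 kcal/mol; +1.8 kcal/mol to +2.5 kcal/mol holds eight of ten; this step, one of those counted, lies inside that span.

On a further step of the class, add 2.1 kcal/mol to the value at M06-2X/def2-TZVP, and the result estimates that step's reaction energy at ωB97M-V/def2-TZVP; 0.4 kcal/mol is the margin, as far as that span reaches from the median; the margin is on the shift between the two levels alone, not on how accurate either level is.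

For this step the rule yields -36.3 kcal/mol plus 2.1 kcal/mol, that is -34.2 kcal/mol, where ωB97M-V/def2-TZVP gives -34.0 kcal/mol; the two values lie 0.2 kcal/mol apart, inside the margin.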